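What could the forecaster see? It could see the structures, the bonds that change, the level and the medium. What could it not see? It could see no number from the calculation. So you start where it started, with the reaction as drawn: `C/[C:3](N)=[C:9](N)/[N:7]=[C:6](\C)N>>C[C:3]1(N)[C:9](N)=[N:7][C:6]1(C)N`.

Read the drawing along the chain. C3 carries a methyl group and an amino group, and it is double-bonded to C9, which carries an amino group of its own. C9 is joined to N7, and N7 is double-bonded to C6, which again carries a methyl group and an amino group. On the right, C3 and C6 are bonded, so C3, C9, N7 and C6 make up a ring of four atoms. C6-C3 forms, C9-C3 drops to a single bond, C9-N7 rises to a double bond and C6-N7 drops to a single bond.

How would you reason from there? The forecaster reasoned that this closure was a four-electron electrocyclic process, the azadiene counterpart of a diene closing to a four-membered ring. It argued that two conjugated double bonds would be traded for one isolated double bond and a new single bond in a small ring. The closure should therefore be uphill, and the barrier should sit above that endpoint. The forecaster thought the amino groups on C3 and C6 would soften the cost of breaking up the conjugation. It also expected the substituents to get in the way of the closing motion, and it expected repulsion between the lone pairs of those amino groups. The forecaster judged that these effects would roughly offset each other. It reasoned that the cost of the ring would build gradually along the path, and that the transition state should come late. For the forming bond, it expected the termini to stand a bit further apart than in a six-electron closure.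

Now open the calculation. How close have the termini come? The new ring bond ends up as C6-C3 measuring 1.61 Å at the product end of the path. Going back along the path, you meet C6-C3 measuring 2.20 Å at the transition state. On that distance, the forecast of 2.15 Å for C6-C3 was 0.05 Å too short, which counts as a hit.

How high is the pass? Unless something else is named, an energy here is an electronic energy at ωB97M-V/def2-TZVP on geometries from B3LYP-D3(BJ)/def2-SVP in the gas phase, and a barrier is counted from the minimum at the reactant end of the path. Take the two ends of the path: the closure carries a 1.3 kcal/mol reaction energy in electronic energy between the minima at the two ends of the path at ωB97M-V/def2-TZVP//B3LYP-D3(BJ)/def2-SVP in the gas phase. And the pass between them? The barrier in electronic energy above the minimum at the reactant end of the path in the gas phase, always with the saddle point and the minima on both sides as optimised at B3LYP-D3(BJ)/def2-SVP, comes to 34.4 kcal/mol at B3LYP-D3(BJ)/def2-SVP, 36.1 kcal/mol at M06-2X/def2-TZVP and 34.3 kcal/mol at ωB97M-V/def2-TZVP. The blind forecast of 38.0 kcal/mol for the barrier in electronic energy above the minimum at the reactant end of the path at ωB97M-V/def2-TZVP//B3LYP-D3(BJ)/def2-SVP in the gas phase was 3.7 kcal/mol too high.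

What has happened to the atoms and bonds at that point? By bond order is meant the Wiberg bond order in the IAO basis, by charge the IAO charge, at B3LYP-D3(BJ)/def2-SVP. One terminus goes from C3 with a charge of 0.01 e at the reactant end of the path to C3 with a charge of -0.03 e at the transition state. The other shows C6 with a charge of 0.27 e at the reactant end of the path and C6 with a charge of 0.27 e at the transition state. Turn to the bonds: the new one shows a C6-C3 bond order of 0.39. The chain shows a C9-C3 bond order of 1.20, a C9-N7 bond order of 1.42 and a C6-N7 bond order of 1.20. C6-C3 has made 42% of its change in bond order. Along the path the bonds change in one stage. As for where the saddle sits on the path, the blind forecast that the transition state would be late does not hold: the transition state is central.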